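At the reactant end of the path stand two separate molecules. One is `Fc1c(F)c(F)c([C:6]#[N+:1][S-:8])c(F)c1F`: a benzene ring bearing five fluorine atoms carries the chain C6, N1, S8, drawn with a triple bond between C6 and N1, a positive charge on N1 and a negative charge on S8. The other is `CS[C:9]#[C:3]C`, whose triple bond joins C9 and C3; C9 bears a methylthio group and C3 a methyl group.

The right-hand side of the drawing is `CS[c:9]1[c:6](-c2c(F)c(F)c(F)c(F)c2F)[n:1][s:8][c:3]1C`. This molecule holds a five-membered ring. Going round it one meets C9, C6, N1, S8 and C3, so the ring takes three atoms from one molecule and two from the other. C9 keeps the methylthio group, C3 keeps the methyl group, and C6 keeps the fluorinated benzene ring. N1 and S8 stay bonded to each other, and the formal charges drawn on them are gone. As drawn, from left to right, this step is a 1,3-dipolar cycloaddition of a nitrile sulfide to an alkyne.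

Two bonds form: C6-C9 joins the carbon end of the chain to one alkyne carbon, and S8-C3 joins the sulfur end to the other. C6-N1 and C9-C3, each drawn triple on the left, are ring bonds on the right.

Energies and bond orders enter from here on. The level is B3LYP-D3(BJ)/def2-SVP in the gas phase and the energies are given in electronic energy, unless something else is named; a barrier is counted from the complex of the two partners. Bond orders are Wiberg bond orders in the IAO basis and charges are IAO charges.

Where on the path does the transition state lie? The transition state lies at 22% of the stretch of the path in which the bonds change. Judged by how far the bond changes have come, the transition state is early. The path has a single stage.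

How high does that transition state stand, counted from the complex? The climb comes out as a barrier of 18.6 kcal/mol in electronic energy above the complex of the two partners at B3LYP-D3(BJ)/def2-SVP in the gas phase. Beside it stands a barrier of 18.4 kcal/mol in electronic energy above the complex of the two partners at ωB97M-V/def2-TZVP//B3LYP-D3(BJ)/def2-SVP in the gas phase.

The atoms to look at now are C6 and C9, and S8 and C3. How far apart do they stand in this part of the path? At 25% of the stretch of the path in which the bonds change the electronic energy at B3LYP-D3(BJ)/def2-SVP in the gas phase is 18.5 kcal/mol above the complex of the two partners, with C6-C9 at 2.29 Å (bond order 0.25), S8-C3 at 2.68 Å (0.26).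

Next come the same pairs of atoms, joined by the two new bonds of the drawing. What do C6-C9 and S8-C3 look like towards the close of the stretch in which the bonds change? At 97% of that stretch the energy is -51.2 kcal/mol, with C6-C9 at 1.48 Å (bond order 1.16), S8-C3 at 1.84 Å (1.09).

The point at 97% of that stretch is not the path's end: its energy stands 16.0 kcal/mol above the minimum at the product end of the path. The step has a reaction energy in electronic energy between the minima at the two ends of the path at B3LYP-D3(BJ)/def2-SVP in the gas phase that comes to -67.2 kcal/mol. B3LYP-D3(BJ)/def2-SVP puts this step's reaction energy too high: on the same geometries ωB97M-V/def2-TZVP gives -79.5 kcal/mol.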